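`C[B:4](C)[O:1][CH:2]=[CH2:3].Fc1cc(F)cc([CH:6]=[O:5])c1`

The ring of atoms in which the bonds change has six members, O1, C2, C3, C6, O5 and B4, and at the transition state it is a chair; the step is drawn as `C[B:4](C)[O:1][CH:2]=[CH2:3].Fc1cc(F)cc([CH:6]=[O:5])c1>>C[B:4](C)[O:5][C@H:6](c1cc(F)cc(F)c1)[CH2:3][CH:2]=[O:1]`.

The step drawn here, read from left to right, is an aldol addition of a boron enolate to an aldehyde over a ring of six in which boron passes from the enolate's oxygen to the aldehyde's.

The left side holds two molecules. The enolate is a vinyl group on O1, with C3 as its methylene end, and O1 is joined to B4, which carries two methyl groups. In the aldehyde, the carbon C6 is doubly bonded to O5, and C6 stands on a phenyl ring with two fluorine atoms, each meta to the point of attachment. The right side holds one molecule, made of all the atoms of those two. Two bonds are new there: C3-C6, between the methylene end of the enolate and the aldehyde carbon, and B4-O5, which places the dimethylboron unit on the former aldehyde oxygen. One bond is gone: O1-B4, the link of that unit to the enolate oxygen. C2-O1 rises to a double bond, which gives the product an aldehyde group at C2. C3-C2 drops to a single bond, and O5-C6 drops to a single bond. The new carbon chain runs from the aryl ring through C6 and C3 to the aldehyde carbon C2. C6 has become a stereocentre, and the product is drawn with one configuration at it.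

Throughout this class two molecules become one; a single level serves throughout, B3LYP-D3(BJ)/def2-SVP in the gas phase, for geometries and harmonic frequencies too; for both reaction energies the reactant side's energy is taken off the product side's: a difference between the separate, relaxed molecules of the two sides; free energies are for ideal gases at 298.15 K, each species at 1 atm; the entropy term of a correction is minus that temperature times the change of entropy, so a loss of entropy gives it a plus sign. The electronic reaction energy of this step, -25.3 kcal/mol, becomes -10.3 kcal/mol in free energy: the correction amounts to +15.0 kcal/mol. The entropy term, taken alone, is +12.6 kcal/mol: joining two molecules into one turns translation and rotation into vibration; beside the entropy term stands +2.4 kcal/mol of zero-point energy and thermal enthalpy. Over all 30,148 computed steps in which two molecules become one, whatever their class, none larger than 28 non-hydrogen atoms, the correction has a median of +18.1 kcal/mol, and four in five lie between +16.0 kcal/mol and +19.8 kcal/mol; for a step whose class is not counted, that gives the rule by the count of molecules: electronic reaction energy plus 18.1 kcal/mol, margin 2.1 kcal/mol. That count is mostly of cycloadditions, though, and a whole class of any kind can lie outside its margin, often at about 15 kcal/mol. Taken by itself, this class has 70 counted steps with a median correction of +16.3 kcal/mol, and +15.0 kcal/mol to +16.9 kcal/mol holds four in five; this step's own correction lies at the lower end of that range. On a further step of the class the estimate of the reaction energy in free energy is its electronic reaction energy plus 16.3 kcal/mol, with a margin of 1.3 kcal/mol (how far that range reaches from its median: at least four in five of the counted steps stay within that margin); neither margin says how accurate a reaction energy is at this level: each measures the spread of the correction. Worked on this step, the rule by the count of molecules gives -7.2 kcal/mol; the calculation has -10.3 kcal/mol; the two lie 3.1 kcal/mol apart, outside the count's margin of 2.1 kcal/mol. By the class's rule the estimate is -25.3 kcal/mol plus 16.3 kcal/mol, or -9.0 kcal/mol: a gap of 1.3 kcal/mol to the computed -10.3 kcal/mol, inside that rule's margin of 1.3 kcal/mol; the nearer estimate is the class's.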